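`C[C:4]1=[C:2](C2CCCC2)[CH2:3][C:6](=[O:1])[CH2:5]1>>C[C:4]([C:2](C1CCCC1)=[CH2:3])=[CH2:5].[C-:6]#[O+:1]`

`C[C:4]1=[C:2](F)[CH2:3][C:6](=[O:1])[CH2:5]1>>C[C:4]([C:2](F)=[CH2:3])=[CH2:5].[C-:6]#[O+:1]`

Read from left to right, both reactions drawn here are of one class: each is a cheletropic loss of carbon monoxide from a cyclic ketone to a diene.

Same in both: the reactant is a five-membered ring of C2, C3, C6, C5 and C4, with C6 as the carbonyl carbon and O1 as its oxygen. The one ring double bond joins C2 and C4. C3 and C5 are the ring methylene carbons on either side of the carbonyl. C4 carries a methyl group in both members, and it stays there in the product. Two bonds break: C3-C6 and C5-C6, the two ring bonds at the carbonyl carbon. No new bond appears between atoms that were unconnected. C3-C2 rises to a double bond, C4-C5 rises to a double bond, C6-O1 rises to a triple bond, and C2-C4 drops to a single bond. C6 leaves with O1 as carbon monoxide. The other product is an open-chain diene, with C3, C2, C4 and C5 in a row and methylene ends at C3 and C5.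

The one change is the group on C2. The cyclopentyl member has a cyclopentyl ring there, attached through one of its ring carbons; the fluoro member has a single fluorine atom. C2 keeps its three neighbours and breaks no bond itself, and it stands right next to C3, an atom that is cut from C6.

The numbers compared are electronic energies in the gas phase; each structure is the one optimised at B3LYP-D3(BJ)/def2-SVP, whatever the level of its energy; a gap is called only where it is larger than 1.0 kcal/mol; both members' barriers are counted from the reactant at its lowest located minimum.

The barriers at M06-2X/def2-TZVP are 56.3 kcal/mol for the cyclopentyl member and 54.7 kcal/mol for the fluoro member; the gap is 1.6 kcal/mol, and the lower barrier is the fluoro member's.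

The cyclopentyl member comes to a barrier of 58.7 kcal/mol at ωB97M-V/def2-TZVP, the fluoro member to one of 56.9 kcal/mol; between the two lies a gap of 1.8 kcal/mol, the fluoro member being the lower.

With the change of level the cyclopentyl member's barrier moves by +2.4 kcal/mol and the fluoro member's by +2.2 kcal/mol: the gap (the fluoro member's barrier less the cyclopentyl member's) goes from -1.6 kcal/mol to -1.8 kcal/mol and so moves by 0.2 kcal/mol.

Among 320 counted pairs that 264 reactions of the class form, a barrier's move has a median size of 2.4 kcal/mol, a gap's move one of 0.2 kcal/mol, and eight of ten gaps move by no more than 0.4 kcal/mol; among the 144 pairs with a called gap at M06-2X/def2-TZVP the order is the same at ωB97M-V/def2-TZVP for 123, the other way round for none and too close to call for 21; this pair is one of those counted.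

Where a further pair of the class comes in, the gap at M06-2X/def2-TZVP carries over to ωB97M-V/def2-TZVP as it is, within 0.4 kcal/mol in eight cases of ten; a single barrier is another matter: its median move, 2.4 kcal/mol, is at least twice the gap's, 0.2 kcal/mol; what is counted is what the change of level does to a pair's gap, not the error of either level.

With 0.2 kcal/mol, the move of this pair's gap lies within the allowance of 0.4 kcal/mol; the pair's order holds: the fluoro member has the lower barrier at M06-2X/def2-TZVP and at ωB97M-V/def2-TZVP.

How often such an estimate holds was counted on some computed cases of the class; for further cases it may hold less often.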